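Question: for the reaction `C[C:1](=[O:8])[OH:7].C[CH:6](C)[C:5](=O)O>>C[CH2:6]C.C[C:1]([O:8][C:5](=O)O)=[O:7]`, how high is the barrier, and how do O7-H7 and C5-O8 compare in how far along they are at the transition state? The convention wanted for the answer comes next.

The RGD1 data set reports no path followed from this saddle point at a DFT level; it assigned the saddle point to this reaction with a trained classifier. The saddle point and the energies are the set's: electronic energies at B3LYP-D3/TZVP in the gas phase, each side as the set optimised it, each molecule on its own. Ours, at B3LYP-D3(BJ)/def2-SVP on the set's geometries, are the bond orders (Wiberg, IAO basis) and the IAO charges.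

Solution. The reactants are `C[C:1](=[O:8])[OH:7]` and `C[CH:6](C)[C:5](=O)O`. In the acid that holds C1, the hydroxyl oxygen O7 carries H7 and O8 is the carbonyl oxygen. In the other acid, C6 bears two methyl groups and the carboxyl carbon C5. The products are `C[CH2:6]C` and `C[C:1]([O:8][C:5](=O)O)=[O:7]`. Setting the two sides next to each other gives the bond list: O7-H7 breaks and C6-C5 breaks, while C6-H7 forms and C5-O8 forms. Within the carboxyl group of C1 the two oxygens exchange roles: C1-O7 rises to a double bond and C1-O8 drops to a single bond. The reacting atoms H7, O7, C1, O8, C5 and C6 close a ring of six atoms at the transition state.

What does that ring look like? The optimised saddle point has 1.36 Å for C6-H7 and 1.69 Å for C5-O8 and 1.31 Å for O7-H7 and 2.05 Å for C6-C5 at the transition state.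

How far has each changing bond come there? On the two bonds asked about: O7-H7 stands at 57% of its change in bond order, and C5-O8 stands at 55% of its change in bond order. For the carbon-carbon bond, C6-C5 stands at 56% of its change in bond order. The calculation's verdict on these three is that C5-O8, O7-H7 and C6-C5 are about equally far along at the transition state. For the remaining new bond, C6-H7 stands at 41% of its change in bond order at the transition state.

Where does the saddle point stand between the two sides? In the calculation the saddle point is central.

How high is the climb? The computed energies yield a barrier of 69.1 kcal/mol above the separate reactants. What do the products cost? The two sides differ by a reaction energy that comes to 4.8 kcal/mol. For the way back there is a 64.3 kcal/mol reverse barrier above the separate products.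

Answer: a barrier of 69.1 kcal/mol above the separate reactants at B3LYP-D3/TZVP; O7-H7 and C5-O8 equally far along at the transition state.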